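An amide group and an aldehyde group sit at the two ends of one short chain in the reaction `C[CH:3](C[CH:9]=[O:4])[C:2](=O)[NH2:7]>>C[CH:3]1C[CH:9]1[OH:4].O=[C:2]=[NH:7]`.

Sorted by what happens to the bonds, this step stands with steps that start from one molecule, from a public data set, recomputed at one level, in which likewise a carbon-carbon bond forms, a hydrogen-oxygen bond forms, a carbon-carbon bond breaks, a hydrogen-nitrogen bond breaks, a carbon-nitrogen single bond becomes a double bond and a carbon-oxygen double bond becomes a single bond. Membership goes by the changing bonds and by which of them share an atom, not by what else the molecule bears; the largest member has 10 non-hydrogen atoms.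

What does the reactant `C[CH:3](C[CH:9]=[O:4])[C:2]([NH2:7])=O` hold at its reacting atoms? C3 bears a methyl group and one hydrogen, and it is bonded to the amide carbon C2 and to a methylene group. That methylene group joins C3 to C9, the aldehyde carbon, which bears one hydrogen and a double bond to O4. C2 bears a carbonyl oxygen and N7. N7 is an amide nitrogen with two hydrogens, and H7 is one of them.

Which bonds change at the carbon skeleton? C3-C2 breaks and C3-C9 forms.

Which bonds change at the heteroatoms? N7-H7 breaks and O4-H7 forms. C2-N7 rises to a double bond, and C9-O4 drops to a single bond. At the saddle point the reacting atoms H7, N7, C2, C3, C9 and O4 form a ring of six atoms.

What is new in the products? In `C[CH:3]1C[CH:9]1[OH:4]` a ring of three carbon atoms holds C3, C9 and the methylene carbon, and C9 now bears a hydroxyl group made of O4 and the former H7. In `[NH:7]=[C:2]=O` C2 is doubly bonded to its oxygen and to N7, and N7 bears one hydrogen.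

Both barriers count from the minimum at the reactant end of the path, at B3LYP-D3(BJ)/def2-SVP, with geometries and harmonic frequencies of that level, as an ideal gas at 298.15 K and 1 atm; in this class one molecule passes through the saddle point. To the electronic barrier are added the changes in zero-point energy and thermal enthalpy and the entropy term, which is minus the temperature times the change in entropy. A correction of -3.0 kcal/mol leads from this step's barrier of 66.3 kcal/mol in electronic energy to 63.3 kcal/mol in free energy. Counted over 53 of the class's steps, the correction has a median of -2.5 kcal/mol; the middle four fifths reach from -3.8 kcal/mol to -1.2 kcal/mol; the step told here lies inside that range. With 2.5 kcal/mol taken off, the electronic barrier met the barrier in free energy within 1.3 kcal/mol in at least four of five counted steps; the same serves for a further step of the class. Here: 63.8 kcal/mol with the median correction, 63.3 kcal/mol by the calculation: 0.5 kcal/mol apart, inside the margin.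

How often such an estimate holds was counted on some computed cases of the class; for further cases it may hold less often.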